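Which bonds have to be made and which undone in `O=[C:4]=[CH:3]/[CH:8]=[C:2](/C(F)(F)F)[CH:7]=[CH2:1]>>O=[C:4]1[CH2:1][CH:7]=[C:2](C(F)(F)F)[CH:8]=[CH:3]1`? One bond has to be made: C4-C1 forms, joining C4, the carbon that carries the oxygen, to C1, the methylene end of the chain. No bond has to break outright. The rest is a reshuffling along the chain. C4-C3 drops to a single bond, C8-C2 drops to a single bond, and C7-C1 drops to a single bond. C3-C8 rises to a double bond, and C2-C7 rises to a double bond. The trifluoromethyl group stays on C2 and the oxygen stays on C4. The drawn product carries a ring of six atoms.

As drawn, from left to right, this step is a six-electron ring closure of a dienylketene to a cyclohexa-2,4-dienone.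

What has to be known now? How high is the saddle point between these two structures? From where is that height counted? What becomes of the figure when the level changes? A figure means nothing until its terms are stated. Here, energies are given in electronic energy at ωB97M-V/def2-TZVP//B3LYP-D3(BJ)/def2-SVP in the gas phase, unless something else is named, and a barrier is counted from the reactant at its lowest located minimum.

For the height itself, the calculation finds a barrier in electronic energy above the reactant at its lowest located minimum at ωB97M-V/def2-TZVP//B3LYP-D3(BJ)/def2-SVP in the gas phase that comes to 12.7 kcal/mol.

The count just given has one starting point. Where else can it start? The path through the saddle point has an end of its own on the reactant side, a minimum that serves as a starting point in its own right. From that end, the step has a barrier in electronic energy above the minimum at the reactant end of the path at ωB97M-V/def2-TZVP//B3LYP-D3(BJ)/def2-SVP in the gas phase that comes to 10.6 kcal/mol.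

The level is the next thing to test, with the structures held fixed. What does each level make of them? On the geometries optimised at B3LYP-D3(BJ)/def2-SVP, the saddle point's and those of the minima on both sides, the barrier in electronic energy above the reactant at its lowest located minimum in the gas phase comes to 9.9 kcal/mol at B3LYP-D3(BJ)/def2-SVP, 11.0 kcal/mol at B3LYP-D3(BJ)/def2-TZVP, 12.5 kcal/mol at ωB97X-D/6-311+G(d,p) and 12.7 kcal/mol at ωB97M-V/def2-TZVP.

A list of that kind still leaves a question open: how far does each entry stand from the level that produced the geometries? Going from B3LYP-D3(BJ)/def2-SVP to B3LYP-D3(BJ)/def2-TZVP//B3LYP-D3(BJ)/def2-SVP, in electronic energy in the gas phase, raises the barrier, counted from the reactant at its lowest located minimum, by 1.1 kcal/mol. Next, going from B3LYP-D3(BJ)/def2-SVP to ωB97X-D/6-311+G(d,p)//B3LYP-D3(BJ)/def2-SVP, in electronic energy in the gas phase, raises the barrier, counted from the reactant at its lowest located minimum, by 2.6 kcal/mol.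

One question remains: where does the step lead? The step ends with a reaction energy in electronic energy between the minima at the two ends of the path at ωB97M-V/def2-TZVP//B3LYP-D3(BJ)/def2-SVP in the gas phase that comes to -28.5 kcal/mol. The calculation adds a reaction energy in electronic energy between the minima at the two ends of the path at B3LYP-D3(BJ)/def2-SVP in the gas phase that comes to -27.8 kcal/mol.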